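Note to self: start at the reactant end of the path, where every bond is still as drawn on the left: `C[C:8]#[N+:6][O-:5].Fc1ccc([C:1](c2ccccc2)=[S:4])cc1>>C[C:8]1=[N:6][O:5][C@@:1](c2ccccc2)(c2ccc(F)cc2)[S:4]1`.

The step drawn here, read from left to right, is a 1,3-dipolar cycloaddition of a nitrile oxide to a thiocarbonyl group.

Take the left side one molecule at a time. The nitrile oxide `C[C:8]#[N+:6][O-:5]` brings three reacting atoms in a chain: C8, N6 and O5. C8 carries a methyl group and has a triple bond to N6. N6 bears the formal plus charge and O5 the formal minus charge, and O5 is bonded to N6 alone. The methyl group is the one substituent on this chain.

The second molecule, `Fc1ccc([C:1](c2ccccc2)=[S:4])cc1`, brings two reacting atoms, C1 and S4, joined by a double bond. S4 is terminal, bonded to C1 alone. C1 carries two aryl groups: a plain phenyl ring and a phenyl ring with a fluorine para to the carbon attached to C1. So C1 has three neighbours here, and none of the five reacting atoms carries a hydrogen.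

Now the right side, `C[C:8]1=[N:6][O:5][C@@:1](c2ccccc2)(c2ccc(F)cc2)[S:4]1`. Two bonds form: C8-S4 joins the carbon of the nitrile oxide to the sulfur, and O5-C1 joins its oxygen to the thiocarbonyl carbon. The drawing shows no bond breaking outright. S4-C1 drops to a single bond. C8-N6 is drawn triple on the left and double on the right. N6-O5 is drawn single on both sides, and the formal charges on N6 and O5 are gone from the drawing.

The product is a five-membered ring that runs from C1 to S4, to C8, to N6, to O5 and back to C1. C8 keeps its methyl group and now has three neighbours: the methyl carbon, N6 and S4. C1 keeps both aryl groups and now has four neighbours, all different: S4, O5, the phenyl ring and the fluorinated ring. It is drawn as a stereocentre with one configuration.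

Between these two ends lies the saddle point, where the reacting atoms form a ring of five atoms.

A bond's progress is the share made of its change in Wiberg bond order from end to end of the path; the energies, electronic, in the gas phase, at B3LYP-D3(BJ)/def2-SVP, count from the complex of the two partners.

10.8 kcal/mol is the barrier, -23.1 kcal/mol the reaction energy.

At the saddle point C8-S4 measures 2.35 Å (bond order 0.33) and O5-C1 measures 2.49 Å (bond order 0.17).

There the two forming bonds have come 25% of their way on the mean; in its class, 64 steps computed alike, the median is 23% and eight of ten lie between 18% and 24%: this step lies at the upper edge of that span, within a point of its end.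

Of these steps the half with a reaction energy of -35.4 kcal/mol or under has its saddle points at a median of 20%, the other half at 24%: in this class the bonds have come less far at the saddle points of the more downhill steps; this step is of the less downhill half.

Beside two other classes computed alike, from the most downhill on, each with its median reaction energy and the median of how far the bonds have come at its saddle points: this step's class, 64 steps: -35.4 kcal/mol, 23%; a propargyl Claisen-type [3,3]-sigmatropic rearrangement to an allene, 190 steps: -24.2 kcal/mol, 38%; a 1,3-shift of a silyl group from nitrogen to oxygen, 90 steps: +4.7 kcal/mol, 50%.

Eight of ten or more of the steps of this step's class keep within 5 points of its median; allow for as much on a next step of the class; less far the more downhill that next step is. For steps of this kind the more reliable ωB97M-V/def2-TZVP puts the reaction energy about 10 kcal/mol lower than B3LYP-D3(BJ)/def2-SVP does, which would make it about -33 kcal/mol for this step. At ωB97M-V/def2-TZVP the median reaction energy for this step's class would be about -45 kcal/mol in place of -35.4 kcal/mol.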